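`c1n[cH:3][n:9][n:5][cH:7]1.CO[C:6]#[CH:8]`

A methoxy group sits on C6 of the alkyne and a hydrogen on C8; in the ring, a hydrogen sits on each of C3 and C7, with C3 flanked by N9 and the unlabelled ring nitrogen, and C7 by N5 and the unlabelled ring carbon: `c1n[cH:3][n:9][n:5][cH:7]1.CO[C:6]#[CH:8]>>CO[c:6]1[cH:7]cn[cH:3][cH:8]1.[N:5]#[N:9]`. As drawn, from left to right, this step is a Diels-Alder reaction of a triazine or pyridazine with an alkyne in which dinitrogen leaves in the same kinetic step. From the saddle point the path followed at this level leads down to the aromatic ring and dinitrogen and passes the bicyclic adduct's geometry without stopping at a minimum. The left side pairs a triazine, a ring of six atoms with three nitrogens, with methoxyacetylene. N5 and N9 are neighbours in that ring, and C3 and C7 stand opposite each other across it. On the right stand a methoxypyridine and dinitrogen. The new bonds are C7-C6 and C3-C8, which join the two ends of the alkyne to the two ring carbons. The bonds C7-N5 and N9-C3 are gone, and N5 and N9 leave the ring as dinitrogen, joined by a triple bond. The pyridine ring runs through C6, C7, the unlabelled carbon, the unlabelled nitrogen, C3 and C8. C6-C8, drawn triple in the alkyne, is a ring bond of the product. The ring nitrogen stands opposite C6. The two levels differ in how the energy is computed, not in the structures: the geometries are those of B3LYP-D3(BJ)/def2-SVP; the comparison is of electronic energies in the gas phase; by reaction energy is meant the difference between the separate, relaxed molecules of the two sides. For this step the calculation gives a reaction energy of -107.8 kcal/mol at B3LYP/def2-SVP and of -110.2 kcal/mol at B3LYP-D3(BJ)/def2-SVP; the shift is -2.4 kcal/mol. In this class, with 296 steps counted, the shift has a median of -4.1 kcal/mol, eight of ten from -5.8 kcal/mol to -3.1 kcal/mol; among those counted, this step lies over that span. Given a further step of the class, the reaction energy at B3LYP-D3(BJ)/def2-SVP is estimated as the one at B3LYP/def2-SVP less 4.1 kcal/mol, give or take 1.7 kcal/mol, that span's farthest reach from its median; such a margin covers the move from one level to the other and says nothing of the error left at the second. Worked on this step, -107.8 kcal/mol less 4.1 kcal/mol makes -111.9 kcal/mol, against -110.2 kcal/mol at B3LYP-D3(BJ)/def2-SVP; the difference, 1.7 kcal/mol, is inside the margin; if the 4.1 kcal/mol is left out, the gap comes to 2.4 kcal/mol; since the margin is the span's longer side, a step beyond the end nearer the median can still lie inside it.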